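Question: how high is the barrier of this step, and what does that one word stand for when a saddle point can be quoted as several numbers?

The step as drawn is `Cl[C:4]1=[CH:2]CCC[C@@H:9]1[N:1]=[N+:6]=[N-:5]>>Cl[C:4]1=[CH:9]CCC[C@H:2]1[N:5]=[N+:6]=[N-:1]`. The molecule has a ring of six carbon atoms. C4 carries the chlorine and is double-bonded to C2, which carries one hydrogen. C9 is the other ring neighbour of C4, and it carries one hydrogen and the azide group, attached through N1, with N5 at the free end of the chain. On the right-hand side, N5-C2 forms and N1-C9 breaks. C4-C2 drops to a single bond, and C9-C4 rises to a double bond.

As drawn, from left to right, this step is a [3,3]-sigmatropic shift of an allylic azide (Winstein rearrangement).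

The two sides of this step are mirror images of one molecule, which a drawing without stereo marks does not show: the step is degenerate.

Three questions are open. How high is the saddle point? How does that height read in each kind of energy? From where is it counted?

The level is ωB97M-V/def2-TZVP//B3LYP-D3(BJ)/def2-SVP in the gas phase and the energies are given in electronic energy, unless something else is named; a barrier is counted from the reactant at its lowest located minimum. The starting figure is a barrier in electronic energy above the reactant at its lowest located minimum at ωB97M-V/def2-TZVP//B3LYP-D3(BJ)/def2-SVP in the gas phase that comes to 27.6 kcal/mol.

Zero-point energy is the next term to bring in. With it, the calculation has a barrier in electronic energy with zero-point energy above the reactant at its lowest located minimum at ωB97M-V/def2-TZVP//B3LYP-D3(BJ)/def2-SVP in the gas phase that comes to 26.5 kcal/mol. As a shift, going from electronic energy to electronic energy with zero-point energy at B3LYP-D3(BJ)/def2-SVP in the gas phase lowers the barrier, counted from the reactant at its lowest located minimum, by 1.1 kcal/mol.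

The enthalpy of activation is the difference in enthalpy between the transition state and the reactant, each taken as its electronic energy plus its zero-point and thermal terms. For this saddle point the figure is a barrier in enthalpy above the reactant at its lowest located minimum at ωB97M-V/def2-TZVP//B3LYP-D3(BJ)/def2-SVP in the gas phase that comes to 26.1 kcal/mol. As a shift, going from electronic energy to enthalpy at B3LYP-D3(BJ)/def2-SVP in the gas phase lowers the barrier, counted from the reactant at its lowest located minimum, by 1.5 kcal/mol.

Free energy follows, first in the harmonic treatment. Here the calculation arrives at a barrier in free energy (harmonic, 1 atm) above the reactant at its lowest located minimum at ωB97M-V/def2-TZVP//B3LYP-D3(BJ)/def2-SVP in the gas phase that comes to 27.7 kcal/mol. As a shift, going from electronic energy to free energy (harmonic, 1 atm) at B3LYP-D3(BJ)/def2-SVP in the gas phase moves the barrier, counted from the reactant at its lowest located minimum, by 0.1 kcal/mol, which counts as about the same.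

The treatment of low modes is the next choice. Treated after Grimme, the figure is a barrier in free energy (low modes after Grimme, 1 atm) above the reactant at its lowest located minimum at ωB97M-V/def2-TZVP//B3LYP-D3(BJ)/def2-SVP in the gas phase that comes to 27.1 kcal/mol.

The standard state comes at the end of this ladder. The harmonic treatment now has a barrier in free energy (harmonic, 1 M) above the reactant at its lowest located minimum at ωB97M-V/def2-TZVP//B3LYP-D3(BJ)/def2-SVP in the gas phase that comes to 27.7 kcal/mol. Its counterpart with Grimme's low modes is a barrier in free energy (low modes after Grimme, 1 M) above the reactant at its lowest located minimum at ωB97M-V/def2-TZVP//B3LYP-D3(BJ)/def2-SVP in the gas phase that comes to 27.1 kcal/mol.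

What about the starting point? The step begins from one molecule, and every figure so far counts from that molecule at its lowest located minimum. The minimum at the reactant end of the path is a starting point of its own. Counted from there, the climb is a barrier in electronic energy above the minimum at the reactant end of the path at ωB97M-V/def2-TZVP//B3LYP-D3(BJ)/def2-SVP in the gas phase that comes to 27.7 kcal/mol.

Where does the step lead?

The step has a 0.0 kcal/mol reaction energy in electronic energy between the minima at the two ends of the path at B3LYP-D3(BJ)/def2-SVP in the gas phase.

The step also has a 0.0 kcal/mol reaction energy in electronic energy between the minima at the two ends of the path at ωB97M-V/def2-TZVP//B3LYP-D3(BJ)/def2-SVP in the gas phase.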